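Let me read the drawing: `[c:7]1c(C(C)C)c(cc(c1OC[CH:6]=[CH2:8])C)NC(NC(=O)c1ccc(cc1)F)=O>>[CH2:8]1[c:7]2c(c(NC(=O)NC(=O)c3ccc(cc3)F)cc(C)c2OC[CH:6]1)C(C)C`. C8-C7 has to form. No bond has to break as drawn. C8-C6 becomes single. As drawn, the step is a six-membered ring closure by an aryl radical on an allyl group.

I check the atoms in turn. C7 is a ring carbon with no hydrogen, and it carries the unpaired electron in the reactant. On one side of it stands the ring carbon with the isopropyl group. On the other side stands the ring carbon with the allyl oxygen. C8 is the terminal methylene. C6 bears one hydrogen and is joined to the methylene next to the oxygen. In the product, C6 carries the unpaired electron and C8 is a ring methylene.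

Now my questions. How close do C8 and C7 come at the transition state? How far has C8-C6 stretched there?

I take the reactant as my reference, with C8-C6 at 1.32 Å at the reactant end. The transition state has C8-C7 at 2.32 Å in the transition structure and a C8-C6 distance of 1.35 Å in the transition structure. I set the product beside them, with C8-C7 of length 1.52 Å at the product end and a C8-C6 distance of 1.48 Å at the product end.

Now I turn to energy: numbers mean gas-phase electronic energy, counted from the path's first minimum. The origin of both geometries and energies is a neural network potential, OrbMol v2. How high is the climb? I write down an 8.2 kcal/mol barrier. Where does the step land? The calculation yields a reaction energy that comes to -32.5 kcal/mol between the minima at either end. The barrier belongs to a single starting conformer. The potential aims to copy ωB97M-V with def2-TZVPD.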